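Our forecaster had the structures, the bonds that change, the level and the medium, and it had no number of the calculation. Here is the drawing it saw, and you can read it the same way: `Br/[CH:1]=[CH:3]/[CH:7]=[CH2:6].O=C1NC(=O)[CH:4]=[CH:2]1>>O=C1NC(=O)[C@@H:4]2[C@H:1](Br)[CH:3]=[CH:7][CH2:6][C@H:2]12`. As drawn, from left to right, this step is a Diels-Alder reaction. Partner A is `[CH2:6]=[CH:7]/[CH:3]=[CH:1]/Br`, which bears C1, C3, C6 and C7, and partner B is `O=C1[CH:2]=[CH:4]C(=O)N1`, which bears C2 and C4.

What must happen on this drawing? Two new bonds form, C6-C2 and C1-C4, and they close a six-membered carbon ring onto the five-membered ring of partner B. C6-C7, C3-C1 and C2-C4 each drop to a single bond, and C7-C3 rises to a double bond. The bromine stays on C1, and C6 carries only hydrogens. Each carbon of C2-C4 is joined to a carbonyl group.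

So what can you reason from the structures alone? The forecaster reasoned that the two carbonyl groups would activate partner B strongly. It reasoned that the bromine on C1 would help partner A only modestly. The forecaster concluded that the barrier should be moderate.

What about the two new bonds? The forecaster reasoned that any difference between them should come from the ends of partner A alone. It pictured the bromine as a burden on C1. It expected C1-C4 to form later and to stay the longer bond, while C6-C2 should be shorter.

And the look of the transition state? The forecaster judged that a cycloaddition releasing this kind of energy should have an early transition state. It expected the new bonds to be still long at that point.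

Now let us open the calculation. It follows the endo path, and the reacting atoms form a ring of six atoms at the transition state. What kind of path is it? The path has a single stage.

Take the new bonds one at a time. The optimised structure has a C6-C2 distance of 2.18 Å at the transition state. The forecast of 2.18 Å for C6-C2 is exactly the calculated value and counts as a hit. Across the other new bond, the calculation finds a C1-C4 distance of 2.35 Å. The forecast of 2.30 Å for C1-C4 is 0.05 Å shorter than the calculated value and counts as a hit. For scale, the path ends with a C6-C2 distance of 1.55 Å at the product end of the path and a C1-C4 distance of 1.54 Å.

Next you need a measure for bonds and charges. Bond orders are Wiberg bond orders in the IAO basis and charges are IAO charges, at B3LYP-D3(BJ)/def2-SVP. How far have the new bonds come? The transition state has a C6-C2 bond order of 0.37 at the transition state and a C1-C4 bond order of 0.29. Along partner A stand a C6-C7 bond order of 1.47, a C7-C3 bond order of 1.38 and a C3-C1 bond order of 1.49. Partner B keeps a C2-C4 bond order of 1.46. The calculation adds a synchronicity of 0.87 at the transition state. C6-C2 stands at 37% of its change in bond order at the transition state, and C1-C4 stands at 29% of its change in bond order. On average the two forming bonds stand at 33% of their change in bond order. Where does that leave the transition state on the path? The blind forecast that the transition state would be early holds: the transition state is early.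

And the charge between the partners? Partner A has given up 0.14 e of charge at the transition state, and partner B has taken up 0.14 e of charge at the transition state.

Now you are ready for the energies. Energies are given in electronic energy at PBE0-D3(BJ)/def2-TZVP//B3LYP-D3(BJ)/def2-SVP in the gas phase and a barrier is counted from the separated molecules, unless something else is named. Overall the step has a reaction energy of -47.5 kcal/mol in electronic energy between the separate, relaxed molecules of the two sides at PBE0-D3(BJ)/def2-TZVP//B3LYP-D3(BJ)/def2-SVP in the gas phase.

What does it cost to bring the partners into shape, and which one pays? The electronic distortion energy of partner B at B3LYP-D3(BJ)/def2-SVP in the gas phase, 8.6 kcal/mol, is smaller than that of partner A, 18.3 kcal/mol. Now set that cost against what the partners get back from each other. The 18.3 kcal/mol of electronic energy to distort partner A, the 8.6 kcal/mol of electronic energy to distort partner B and the electronic interaction energy of -20.2 kcal/mol between them add up to the barrier of 6.7 kcal/mol in electronic energy above the separated molecules at B3LYP-D3(BJ)/def2-SVP in the gas phase.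

That leaves the climb itself, and here the calculation reaches an 8.3 kcal/mol barrier in electronic energy above the separated molecules at PBE0-D3(BJ)/def2-TZVP//B3LYP-D3(BJ)/def2-SVP in the gas phase. The blind forecast of 14.0 kcal/mol for the barrier in electronic energy above the separated molecules at PBE0-D3(BJ)/def2-TZVP//B3LYP-D3(BJ)/def2-SVP in the gas phase lies 5.7 kcal/mol over the calculated value.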